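How far can the median barrier of a reaction class stand in for the barrier of one reaction that belongs to it? The question is worth putting to a single case in which both the calculation and the class statistics are at hand, and the case begins with its structures.

The reactant is `Cc1n[nH]c(O)c1C`, written with labels as `C[c:6]1[n:8][nH][c:7](O)[c:4]1C`. It is a ring of five atoms holding two adjacent nitrogen atoms. C6 and C4 each carry a methyl group, C7 carries a hydroxyl group, and N8 is the ring nitrogen that bears no hydrogen. In this ring C6 is joined to N8 and to C4, and C4 is joined to C7, while C7 and N8 have no bond between them. The product is `CC1=C(C)C2(O)NN12`, with labels `C[C:6]1=[C:4](C)[C:7]2(O)N[N:8]12`. Here C7-N8 forms as a new bond across the ring, so the one ring becomes two fused rings: one of three atoms, made of C7, N8 and the nitrogen that bears hydrogen, and one of four atoms, made of C6, C4, C7 and N8. In the drawing of the product C6-C4 is a double bond, and both C7-C4 and C6-N8 are single bonds. No bond is cut; the atoms stay connected as they were, with one link added. At the saddle point the reacting atoms C7 and N8 form a ring of three atoms with the bridging nitrogen.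

What does it cost to close this bond? For the energies, barriers are counted from the minimum at the reactant end of the path; unless something else is named they are given in electronic energy, in the gas phase, at ωB97M-V/def2-TZVP//B3LYP-D3(BJ)/def2-SVP. For this reaction the calculation finds a barrier of 88.3 kcal/mol in electronic energy above the minimum at the reactant end of the path at ωB97M-V/def2-TZVP//B3LYP-D3(BJ)/def2-SVP in the gas phase. The bicyclic product lies at a reaction energy of 71.2 kcal/mol in electronic energy between the minima at the two ends of the path at ωB97M-V/def2-TZVP//B3LYP-D3(BJ)/def2-SVP in the gas phase. As to where the top of the path lies, the saddle point is central.

With the case's own numbers in place, the class can be brought in. What makes these reactions one class: C7-N8 forms, and C7-C4 and C6-C4 and C6-N8 change their bond order; one reactant molecule; the RGD1 data set, computed anew at B3LYP-D3(BJ)/def2-SVP. Nothing else is shared by rule. The numbers of the class are counted over the 43 reactions of this class from the RGD1 data set that we have computed anew, each with a path of our own that joins its two ends. Over that set the statistics show a median barrier of the class of 95.5 kcal/mol in electronic energy above the minimum at the reactant end of the path. Toward the upper end of the distribution stands a 90th-percentile barrier of the class of 104.3 kcal/mol. The energies of reaction are summarised by a median reaction energy of the class of 72.7 kcal/mol in electronic energy.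

What does the card say when this reaction is taken out of the count and treated as unknown? In that test, the class card's estimate of 95.5 kcal/mol for the barrier in electronic energy above the minimum at the reactant end of the path at ωB97M-V/def2-TZVP//B3LYP-D3(BJ)/def2-SVP in the gas phase, made without this reaction, came out 7.2 kcal/mol too high. How such estimates perform across the set is told by a mean absolute error of 6.6 kcal/mol for the card's own estimate of the barrier in electronic energy (the median of the other members), each member left out in turn.

The same procedure can be applied to geometry. How long is the closing bond at the saddle points of the set? The distribution has a median C7-N8 length of 1.88 Å at the transition states of the class, bracketed by a 10th-percentile C7-N8 length of 1.82 Å and a 90th-percentile C7-N8 length of 1.91 Å. The optimised saddle point of the present reaction has C7-N8 measuring 1.83 Å at the transition state. Set against that length, the class card's estimate of 1.88 Å for C7-N8 at the transition state, made without this reaction, came out 0.05 Å too long.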